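Bonds to track in `c1ccc([C@@H:8]2[CH:4]=[CH:3][O:9]2)nc1>>c1ccc(/[CH:8]=[CH:4]\[CH:3]=[O:9])nc1`, four of them. O9-C8 breaks. O9-C3 rises to a double bond. C4-C8 rises to a double bond. C3-C4 drops to a single bond. Nothing new joins two atoms that were apart: every changing bond is already present in the reactant, one goes and three change their order.

Reading the drawing: the reactant `[CH:3]1=[CH:4][C@@H:8](c2ccccn2)[O:9]1` carries a four-membered ring of three carbons and one oxygen. C8 holds the pyridine ring and one hydrogen, and it is bonded to O9 and C4. C3 stands between O9 and C4 and is doubly bonded to C4. The product `[O:9]=[CH:3]/[CH:4]=[CH:8]\c1ccccn1` has lost that ring: a chain of C8, C4, C3 and O9 runs off the pyridine ring and ends in a carbonyl at C3.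

The step drawn here, read from left to right, is a four-electron ring opening of a 2H-oxete.

How high is the saddle point between these two structures? Counted from where? And how far does the number move with the method, the structures staying as they are?

This one saddle point carries several barriers, and I want each noted with its zero. Conventions for these notes: barriers are counted from the reactant at its lowest located minimum; unless something else is named they are given in electronic energy, in the gas phase, at ωB97M-V/def2-TZVP//B3LYP-D3(BJ)/def2-SVP. The headline number for this saddle point is a barrier of 32.2 kcal/mol in electronic energy above the reactant at its lowest located minimum at ωB97M-V/def2-TZVP//B3LYP-D3(BJ)/def2-SVP in the gas phase.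

Now the zero. The path traced from the saddle point toward the reactant side ends in a minimum, and that minimum is a starting point of its own. For that zero the calculation has a barrier of 29.5 kcal/mol in electronic energy above the minimum at the reactant end of the path at ωB97M-V/def2-TZVP//B3LYP-D3(BJ)/def2-SVP in the gas phase.

Next the method. The structures stay fixed here, and only the energy evaluation changes. Keeping the structures of the saddle point and of the minima on both sides as B3LYP-D3(BJ)/def2-SVP gave them, the barrier in electronic energy above the reactant at its lowest located minimum in the gas phase is 27.5 kcal/mol at B3LYP-D3(BJ)/def2-SVP, 25.8 kcal/mol at B3LYP-D3(BJ)/def2-TZVP, 31.9 kcal/mol at PBE0-D3(BJ)/def2-SVP, 33.7 kcal/mol at ωB97X-D/def2-SVP and 32.2 kcal/mol at ωB97M-V/def2-TZVP.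

Each of these can also be set against the level that made the geometries. Staying with one functional, going from B3LYP-D3(BJ)/def2-SVP to B3LYP-D3(BJ)/def2-TZVP//B3LYP-D3(BJ)/def2-SVP, in electronic energy in the gas phase, lowers the barrier, counted from the reactant at its lowest located minimum, by 1.6 kcal/mol. On the functional side, going from B3LYP-D3(BJ)/def2-SVP to PBE0-D3(BJ)/def2-SVP//B3LYP-D3(BJ)/def2-SVP, in electronic energy in the gas phase, raises the barrier, counted from the reactant at its lowest located minimum, by 4.4 kcal/mol. Likewise on that side, going from B3LYP-D3(BJ)/def2-SVP to ωB97X-D/def2-SVP//B3LYP-D3(BJ)/def2-SVP, in electronic energy in the gas phase, raises the barrier, counted from the reactant at its lowest located minimum, by 6.2 kcal/mol.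

Last question: where does the step lead? It leads to the open chain drawn above, with the carbonyl at C3 and a double bond between C4 and C8.

The step has a -26.7 kcal/mol reaction energy in electronic energy between the minima at the two ends of the path at B3LYP-D3(BJ)/def2-SVP in the gas phase. It also shows a -21.9 kcal/mol reaction energy in electronic energy between the minima at the two ends of the path at ωB97M-V/def2-TZVP//B3LYP-D3(BJ)/def2-SVP in the gas phase.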